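Start with what you can see on the page, before any number. Here is the chloro member in full: `Cl/[CH:4]=[CH:8]/[CH:2]=[CH2:6].CN(C)C(=O)[CH:3]=[CH2:7]>>CN(C)C(=O)[C@@H:3]1[C@H:4](Cl)[CH:8]=[CH:2][CH2:6][CH2:7]1`. What sits on the reacting atoms? The diene `[CH2:6]=[CH:2]/[CH:8]=[CH:4]/Cl` carries a chlorine atom on C4, at one end of its four-carbon chain, and its other end, C6, is a bare methylene. The other partner, `[CH2:7]=[CH:3]C(=O)N(C)C`, carries the dimethylamide group on C3, and its second alkene carbon, C7, is a methylene end as well. You can see at once that the two substituted carbons are the pair that must meet, and that the two methylene ends are the other pair.

Which bonds change? Two bonds form, C6-C7 and C4-C3, in the same step. C2-C8 rises to a double bond, while C6-C2, C8-C4 and C7-C3 each drop to a single bond. The reacting atoms form a ring of six atoms at the transition state. Now look at the product `CN(C)C(=O)[C@H:3]1[CH2:7][CH2:6][CH:2]=[CH:8][C@H:4]1Cl`. Its ring runs through C3, C4, C8, C2, C6 and C7, and the group on C4 stands on the ring carbon next to the one with the dimethylamide group.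

What differs from member to member? One thing only, the group on C4, which sits directly on a reacting atom. Besides the chloro diene you have the methyl diene `[CH2:6]=[CH:2]/[CH:8]=[CH:4]/C`, the methoxy diene `[CH2:6]=[CH:2]/[CH:8]=[CH:4]/OC` and the methylthio diene `[CH2:6]=[CH:2]/[CH:8]=[CH:4]/SC`. Sort them by the atom bonded to C4: chlorine, carbon, oxygen and sulfur. In the methoxy and methylthio members, the atom on C4 carries a methyl group in turn. The dimethylamide partner stays the same throughout.

What might you guess from this? The forecaster reasoned that the amide-bearing partner would be electron-poor and that the group on C4 would decide the barrier through the electron density it would push into the diene. It reasoned that the methoxy group would be the strongest lone-pair donor of the four and would give the lowest barrier. The forecaster expected that the methylthio group would come second, because sulfur would conjugate less well than oxygen. The forecaster judged that the methyl group would come third, with weak donation alone. Chlorine should give the highest barrier of the four, because it should withdraw density and make C4 less nucleophilic.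

Before any barrier appears, fix the convention: barriers are counted from the separated molecules; unless something else is named they are given in electronic energy, in the gas phase, at ωB97M-V/def2-TZVP//B3LYP-D3(BJ)/def2-SVP. How high are the four climbs, then? The blind forecast that the barriers would rise in the order the methoxy member, the methylthio member, the methyl member and the chloro member does not hold: in rising order of the barrier in electronic energy above the separated molecules at ωB97M-V/def2-TZVP//B3LYP-D3(BJ)/def2-SVP in the gas phase: the methylthio member, 13.3 kcal/mol; the methoxy member, 14.9 kcal/mol, and the chloro member, 15.6 kcal/mol, about the same; the methyl member, 16.9 kcal/mol. The calculation's spread is a range of 3.6 kcal/mol between the lowest and the highest value of the barrier in electronic energy above the separated molecules at ωB97M-V/def2-TZVP//B3LYP-D3(BJ)/def2-SVP in the gas phase in the series.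

Now go to the transition state itself, with one convention in mind: charges are IAO charges and bond orders are Wiberg bond orders in the IAO basis, at B3LYP-D3(BJ)/def2-SVP. How far along are the reacting molecules there? The transition state is early in all four members. Compare the two new bonds in two of the members: C6-C7 at the transition state of the chloro member, 2.05 Å, is shorter than C4-C3, 2.48 Å, while C6-C7 at the transition state of the methylthio member, 2.00 Å, is shorter than C4-C3, 2.60 Å. Take next C6-C7 at 2.08 Å and C4-C3 at 2.47 Å at the transition state of the methyl member, and then C6-C7 at 2.02 Å and C4-C3 at 2.55 Å at the transition state of the methoxy member.

Which other quantity moves from member to member along with the barrier? Ask about one at a time, beginning with the reaction energy. In rising order of the reaction energy in electronic energy between the separate, relaxed molecules of the two sides at ωB97M-V/def2-TZVP//B3LYP-D3(BJ)/def2-SVP in the gas phase: the chloro member, -47.5 kcal/mol, and the methylthio member, -46.8 kcal/mol, about the same; the methyl member, -45.4 kcal/mol; the methoxy member, -42.0 kcal/mol. Does the reaction energy go along with the barrier here?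

Among the four members, in three of the four pairs that differ in both, the lower barrier in electronic energy above the separated molecules at ωB97M-V/def2-TZVP//B3LYP-D3(BJ)/def2-SVP in the gas phase goes with the lower reaction energy between the separate, relaxed molecules of the two sides, in the other one with the higher; in one further pair the barrier differs though the reaction energy does not.

Then take the length of C4-C3 at the transition state. In rising order of the length of C4-C3 at the transition state: the methyl member, 2.47 Å, and the chloro member, 2.48 Å, about the same; the methoxy member, 2.55 Å; the methylthio member, 2.60 Å. Does that distance go along with the barrier?

Among the four members, in every pair that differs in both, the lower barrier in electronic energy above the separated molecules at ωB97M-V/def2-TZVP//B3LYP-D3(BJ)/def2-SVP in the gas phase goes with the longer C4-C3 distance at the transition state; in one further pair the barrier differs though that distance does not.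

Now the charge on C4. In rising order of the charge on C4 at the transition state: the methylthio member, -0.24 e; the chloro member, -0.14 e; the methyl member, -0.09 e; the methoxy member, 0.09 e. And does that charge go along with the barrier?

Among the four members, in four of the five pairs that differ in both, the lower barrier in electronic energy above the separated molecules at ωB97M-V/def2-TZVP//B3LYP-D3(BJ)/def2-SVP in the gas phase goes with the more negative charge on C4 at the transition state, in the other one with the more positive.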